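Let us start with what is drawn on the board. The reactant is `CC(C#N)CC(N)=O`, and with labels on the reacting atoms it looks like this: `C[CH:1](CC(N)=O)[C:9]#[N:7]`. C1 is a carbon with one hydrogen. It carries a methyl group, a methylene arm that ends in a primary amide, and the cyano group, attached through C9. N7 is the outer end of that cyano group. In the product, `C[CH:1](CC(N)=O)[N+:7]#[C-:9]`, the same two-atom unit is attached through N7, with a formal positive charge on N7 and a formal negative charge on C9. Two bonds change. C1-C9 breaks. C1-N7 forms. The link between C9 and N7 is drawn triple on both sides of the arrow, and the methyl group and the amide arm are drawn the same on both sides.

What would one say from the drawing alone? A forecaster who saw only the structures pictured the cyano unit pivoting as an intact fragment. It reasoned that breaking and forming should therefore be coupled through one saddle point, and that the path would run in a single stage. The forecaster argued that the bond from C1 to carbon must be largely given up while the new bond to nitrogen would still offer scant compensation. It expected the stretching of C1-C9 to come before the build-up of C1-N7. The forecaster thought the product would lie above the reactant, so it expected a late transition state. For the height of the barrier, the forecaster judged that the alkyl substitution at C1 should help somewhat, and that the unconjugated amide would nearly cancel this benefit.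

Now we walk the path from the reactant end. Two conventions before we go on: energies are given in electronic energy at B3LYP-D3(BJ)/def2-SVP in the gas phase, unless something else is named, and a barrier is counted from the minimum at the reactant end of the path. Also, by bond order is meant the Wiberg bond order in the IAO basis.

Where is the top, and where do the three atoms stand there? In the calculation, at 36% of the stretch of the path in which the bonds change the electronic energy at B3LYP-D3(BJ)/def2-SVP in the gas phase is 61.9 kcal/mol above the minimum at the reactant end of the path, with C1-N7 at 2.03 Å (bond order 0.35), C1-C9 at 1.90 Å (0.49). The climb up to this point is a barrier in electronic energy above the minimum at the reactant end of the path at B3LYP-D3(BJ)/def2-SVP in the gas phase that comes to 61.9 kcal/mol. A single point on the same geometry yields a barrier in electronic energy above the minimum at the reactant end of the path at ωB97M-V/def2-TZVP//B3LYP-D3(BJ)/def2-SVP in the gas phase that comes to 58.7 kcal/mol. Concerning the height, the blind forecast of 38.0 kcal/mol for the barrier in electronic energy above the minimum at the reactant end of the path at B3LYP-D3(BJ)/def2-SVP in the gas phase was 23.9 kcal/mol too low.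

The next thing to ask is how this point sits relative to the bond changes. The blind forecast that the transition state would be late does not hold: judged by how far the bond changes have come, the transition state is central.

And the sequence of the two bonds? On that matter, the forecast that C1-C9 would change before C1-N7 along the path has the numbers leaning for it: the bond orders at the transition state put the breaking of C1-C9 ahead, though the lead is not wide enough on every measure for a firm call.

Then we look at the product end, where the cyano unit is attached through its other atom, and we ask what remains of the old contact. The computed path shows that at 97% of the stretch of the path in which the bonds change the electronic energy at B3LYP-D3(BJ)/def2-SVP in the gas phase is 34.5 kcal/mol above the minimum at the reactant end of the path, with C1-N7 at 1.49 Å (bond order 0.89), C1-C9 at 2.35 Å (0.06).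

As for the shape of the whole profile between the two ends, the blind forecast that the path would run in one stage holds: the path has a single stage.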